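Bonds to make, bonds to alter: you read them straight off `CCOC(=O)[C:8]#[N+:9][S-:5].FC(F)(F)[C:4]#[CH:6]>>CCOC(=O)[c:8]1[n:9][s:5][cH:6][c:4]1C(F)(F)F`. C8-C4 and S5-C6 are the two new bonds, and C8-N9 and C4-C6 are the two bonds that change their order. As drawn, from left to right, this step is a 1,3-dipolar cycloaddition of a nitrile sulfide to an alkyne.

Let us take the partners one at a time. What do you see in the nitrile sulfide, `CCOC(=O)[C:8]#[N+:9][S-:5]`? C8 carries the ethyl ester group through its carbonyl carbon and is joined to N9 by a triple bond. N9 carries a formal positive charge. S5 is bonded to N9 and to nothing else, and it carries a formal negative charge. The atoms that take on new partners are C8 and S5, with N9 between them.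

And the alkyne, `[CH:6]#[C:4]C(F)(F)F`? It has three carbons, and its triple bond joins C4 and C6. C4 carries the trifluoromethyl group, while C6 is the terminal carbon and carries one hydrogen.

Which end meets which? As drawn, C8 bonds to C4, the carbon with the trifluoromethyl group, and S5 bonds to C6, the carbon with the hydrogen. Is any bond lost outright? As drawn, none is: C8-N9 and C4-C6 each still join the same two atoms, as triple bonds on the left and as ring bonds on the right.

What is new in the product, `CCOC(=O)[c:8]1[n:9][s:5][cH:6][c:4]1C(F)(F)F`? It has a five-membered isothiazole ring with no formal charges. C8 now bears the ester group, C4 the trifluoromethyl group, and C6 its hydrogen.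

On geometries from B3LYP-D3(BJ)/def2-SVP throughout: electronic energies in the gas phase, with barriers from the complex of the two partners. From the separated molecules this step's barrier at B3LYP-D3(BJ)/def2-SVP reads 1.7 kcal/mol; they first bind to a complex 8.2 kcal/mol below them, and from that complex the barriers here are counted. One caution: in a basis of this size each partner borrows the other's basis functions once the two are close, which lowers the complex and the transition state by a few kcal/mol against the separated molecules (basis-set superposition). This step's barrier is 9.9 kcal/mol at B3LYP-D3(BJ)/def2-SVP and 11.2 kcal/mol at ωB97M-V/def2-TZVP: it moves by +1.3 kcal/mol. Among the 363 steps of its class computed alike the median move is +2.1 kcal/mol; between +0.8 kcal/mol and +3.1 kcal/mol lie eight of ten: this step lies inside that span. The barrier at B3LYP-D3(BJ)/def2-SVP with the class's median added came within 1.3 kcal/mol of the barrier at ωB97M-V/def2-TZVP in eight of ten or more of these steps: allow for as much on a next step of the class. For this step too the sum came within the allowance: 12.0 kcal/mol, 0.8 kcal/mol from its barrier at ωB97M-V/def2-TZVP; taken as it is, the barrier at B3LYP-D3(BJ)/def2-SVP misses that at ωB97M-V/def2-TZVP by 1.3 kcal/mol; this step is one of the 363 steps counted.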